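Which bonds change in `CC(=O)O[CH:10]=[C:2](C)C.C[C:8](=[O:4])[O:9][OH:1]>>CC(=O)O[C@@H:10]1[C:2](C)(C)[O:1]1.C[C:8]([OH:4])=[O:9]`, what is the barrier of this step in two kinds of calculation, and where does that step stand among its class? The step drawn here, read from left to right, is an epoxidation of an alkene by a peracid (the Prilezhaev reaction).

Three bonds have to be made, C10-O1, C2-O1 and H1-O4, and two have to be broken, O1-H1 and O1-O9. The alkene partner is `CC(=O)O[CH:10]=[C:2](C)C`, the acetate ester of an enol. Its double bond joins C10 and C2. C10 carries one hydrogen and the ester oxygen of the acetoxy group, which places that oxygen directly on the alkene. C2 carries two methyl groups and no hydrogen. The peracid is `C[C:8](=[O:4])[O:9][OH:1]`, peracetic acid. Its C8 bears a methyl group, is doubly bonded to O4 and singly bonded to O9; O9 is bonded to O1, and O1 to H1. O1 is the oxygen atom handed over to the alkene: O1-O9 breaks, while C10-O1 and C2-O1 form. H1 passes from O1 to O4 in the same step, as O1-H1 breaks and H1-O4 forms. C10-C2 drops to a single bond. On the peracid side, C8-O4 drops to a single bond and O9-C8 rises to a double bond. No bond of the acetoxy group or of any methyl group stands among the changes.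

What is new in the product `CC(=O)O[C@H:10]1[O:1][C:2]1(C)C` is a three-membered ring of two carbons and one oxygen, an epoxide. C10 now bears the ring oxygen, one hydrogen and the acetoxy group, and C2 bears the ring oxygen and two methyl groups. The peracid has become `CC(=O)O`, acetic acid.

Counted from the separated molecules: electronic energies, gas phase, geometries from B3LYP-D3(BJ)/def2-SVP throughout. Between B3LYP/def2-SVP and B3LYP-D3(BJ)/def2-SVP this step's barrier moves by -4.9 kcal/mol: from 14.1 kcal/mol to 9.2 kcal/mol. Over 149 steps of the class, computed alike, that change has a median of -4.3 kcal/mol; its middle eight tenths run from -5.4 kcal/mol to -3.5 kcal/mol: this step lies inside that span. For a next step of this class computed alike: add the class's median to the barrier at B3LYP/def2-SVP and allow for 1.1 kcal/mol: so near the sum came to the barrier at B3LYP-D3(BJ)/def2-SVP in eight of ten or more of these steps. For this step too the sum came within the allowance: 9.8 kcal/mol, 0.6 kcal/mol from its barrier at B3LYP-D3(BJ)/def2-SVP.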